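I begin with the step as drawn: `CC[C:4](=O)[O:8]/[C:1](C)=[N:3]/c1cccc(C(F)(F)F)c1>>CC[C:4](=O)[N:3](c1cccc(C(F)(F)F)c1)[C:1](C)=[O:8]`. The forecaster pictured N3, C1, O8 and C4 closed into one small ring at the transition state. As drawn, from left to right, this step is a Mumm rearrangement.

I read the left side atom by atom. C4 carries the ethyl group and a carbonyl oxygen. C4 is bonded to O8. O8 is bonded to C1. C1 carries a methyl group and a double bond to N3. N3 carries the aryl ring, and that ring has the trifluoromethyl group at its meta position.

Now the right side. N3 has three single bonds, to C4, to C1 and to the ring. C1 still has its methyl group, and its double bond now goes to O8. C4 still has its ethyl group and its carbonyl oxygen. That settles the bookkeeping. N3-C4 forms. O8-C4 breaks. C1-N3 drops to a single bond, and C1-O8 rises to a double bond. I commit to that and move on.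

What should the climb cost? The forecaster reasoned that the lone pair on N3 would attack C4. It expected O8-C4 to lengthen during that attack. It pictured bond making and bond breaking in one concerted move. The forecaster argued that one small ring would force awkward angles on the same atoms. That should make the transfer demanding.

Next, the groups. The forecaster reasoned that the aryl ring would delocalize the lone pair on N3. It thought that the trifluoromethyl group would withdraw further density from N3. A weaker nucleophile should push the barrier upward. The ethyl group was thought to deactivate the carbonyl slightly. The methyl group on C1 was expected to be a spectator. The forecaster guessed one figure for the barrier from all of this.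

Then the geometry. The forecaster expected both partial bonds to C4 to be long. It guessed a length for each of them. It expected the two bonds to be stretched to similar degrees. The forecaster assumed a moderate release of energy over the step. It concluded that the transition state would sit midway and be central.

That is the whole forecast. I turn to the calculation now, one item at a time, and the energy goes first.

What follows is electronic energy at ωB97M-V/def2-TZVP on geometries from B3LYP-D3(BJ)/def2-SVP in the gas phase, with each barrier counted from the minimum at the reactant end of the path, wherever nothing else is named. The step has a barrier that comes to 18.2 kcal/mol above the minimum at the reactant end of the path, in electronic energy at ωB97M-V/def2-TZVP//B3LYP-D3(BJ)/def2-SVP in the gas phase. The blind forecast of 28.0 kcal/mol for the barrier in electronic energy above the minimum at the reactant end of the path at ωB97M-V/def2-TZVP//B3LYP-D3(BJ)/def2-SVP in the gas phase was 9.8 kcal/mol too high.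

I still need the balance of the whole step. It comes out as a reaction energy of -12.8 kcal/mol between the minima at the two ends of the path, in electronic energy at ωB97M-V/def2-TZVP//B3LYP-D3(BJ)/def2-SVP in the gas phase.

Now I go to the saddle point itself. It carries a single imaginary frequency of 318i cm-1. I take the carbon-nitrogen bond and look at it from both sides of the path, which gives N3-C4 at 1.43 Å at the product end of the path and N3-C4 at 1.91 Å at the transition state. The forecast of 1.95 Å for N3-C4 was 0.04 Å too long, which counts as a hit.

The carbon-oxygen bond that breaks is my next stop. The computed structures have O8-C4 at 1.41 Å at the reactant end of the path and O8-C4 at 1.80 Å at the transition state. The forecast of 1.85 Å for O8-C4 was 0.05 Å too long, which counts as a hit.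

Lengths alone leave me short of the electronic picture, so I add charges and bond orders. The bond orders are of Wiberg's kind, in the IAO basis and the charges are IAO charges, at B3LYP-D3(BJ)/def2-SVP. The path takes O8 with a charge of -0.33 e at the reactant end of the path to O8 with a charge of -0.43 e at the transition state. It takes C4 with a charge of 0.54 e at the reactant end of the path to C4 with a charge of 0.50 e at the transition state. It also takes N3 with a charge of -0.33 e at the reactant end of the path to N3 with a charge of -0.29 e at the transition state.

I look at the four bonds in the reacting core. The two that form and break show an N3-C4 bond order of 0.41 and an O8-C4 bond order of 0.45. The two inside the chain from N3 to O8 show a C1-O8 bond order of 1.35 and a C1-N3 bond order of 1.47.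

The motion across the saddle point comes next. In that mode, N3-C4 makes up 40% of the stretching of the two forming and breaking bonds in the imaginary mode, and O8-C4 makes up 60% of the stretching of the two forming and breaking bonds in the imaginary mode.

How far along is the step? N3-C4 stands at 38% of its change in bond order at the transition state. O8-C4 stands at 52% of its change in bond order. The two forming and breaking bonds have made 45% of their change in bond order on average. The blind forecast that the transition state would be central holds: this is a central transition state.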